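`C1C[C:4](=[O+:5][O-:9])C1.CCOC(=O)C[SH:1]`

C4-S1, O9-H1 and S1-H1 are the bonds to be made or broken in `C1C[C:4](=[O+:5][O-:9])C1.CCOC(=O)C[SH:1]>>CCOC(=O)C[S:1][C:4]1([O:5][OH:9])CCC1`. The step drawn here, read from left to right, is an addition of the S-H bond of a single thiol molecule across a carbonyl oxide, computed in the gas phase. The left side holds two molecules. One is the carbonyl oxide `[O-:9][O+:5]=[C:4]1CCC1`, built on a four-membered carbon ring. The other is the thiol `CCOC(=O)C[SH:1]`, which also carries an ethyl ester group. The right side holds one molecule, `CCOC(=O)C[S:1][C:4]1([O:5][OH:9])CCC1`. In the carbonyl oxide, C4 is the ring carbon, O5 is the central oxygen with a formal positive charge, and O9 is the terminal oxygen with a formal negative charge. In the thiol, S1 is the sulfur and H1 the hydrogen on it. On the product side, C4-S1 and O9-H1 are new bonds, and S1-H1 is gone. C4-O5 drops to a single bond. C4 is now a ring carbon with four single bonds, one of them to sulfur and one to oxygen. Neither formal charge remains on the product side, where O5 and O9 are both neutral. O5, O9 and H1 make up a hydroperoxide group on C4, and S1 is now a sulfide sulfur. Geometries, harmonic frequencies and energies are all computed at B3LYP-D3(BJ)/def2-SVP in the gas phase; throughout this class two molecules become one; a reaction energy here is the product side's energy less the reactant side's, taken between the separate, relaxed molecules of the two sides; 298.15 K, every species an ideal gas at 1 atm; the entropy term means minus the temperature times the entropy of the product side less that of the reactant side, so lost entropy shows as a plus. This step's reaction energy: -53.8 kcal/mol in electronic energy, -35.7 kcal/mol in free energy; the correction is +18.1 kcal/mol. Two molecules end as one, so free motion has turned into vibration: the entropy term alone comes to +14.2 kcal/mol; beside the entropy term stands +3.9 kcal/mol of zero-point energy and thermal enthalpy. Over 30,148 computed steps of every class in which two molecules become one (up to 28 non-hydrogen atoms), the median of the corrections is +18.1 kcal/mol and four in five fall between +16.0 kcal/mol and +19.8 kcal/mol; a step of an unknown class can go by the rule by the count of molecules: add 18.1 kcal/mol to its electronic reaction energy, with a margin of 2.1 kcal/mol. The margin is too narrow for some kinds of joining, though, whose correction is only about 15 kcal/mol. Taken by itself, this class has 92 counted steps with a median correction of +17.8 kcal/mol, and +17.0 kcal/mol to +19.1 kcal/mol holds four in five; this step lies inside that range. The class's own rule puts the reaction energy in free energy of a further step of the class at its electronic reaction energy plus 17.8 kcal/mol, margin 1.3 kcal/mol, and at least four in five of the counted corrections lie that near the median; it is the correction's spread that the margin measures: how accurate the reaction energy is at this level is another matter. For this step the estimate by the count of molecules, -35.7 kcal/mol, meets the computed value to the tenth. With the class known, -53.8 kcal/mol plus 17.8 kcal/mol comes to -36.0 kcal/mol, which leaves 0.3 kcal/mol to the computed -35.7 kcal/mol, inside the class's margin of 1.3 kcal/mol; here the rule by the count of molecules comes nearer.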